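In `[H]/N=[C:7](/C)[C:2](=C)[N:1]=[CH2:4]>>[H]/N=[C:7](/C)[N+:1](=[CH2:4])[C-:2]=C`, C7-N1 has to form and C2-C7 has to break: how does the barrier of that step depend on the calculation behind it?

In this step a carbon-nitrogen bond forms and a carbon-carbon bond breaks; the steps of its class, steps that start from one molecule, taken from two public data sets and computed anew, all share this pattern of bonds between the same elements. Of a structure only the changing bonds, and which of them have an atom in common, decide on membership; 10 non-hydrogen atoms is the largest member's size.

Let us read the reactant atom by atom. It is an open-chain molecule with seven non-hydrogen atoms and no ring. C7 carries a methyl group and a double bond to a nitrogen that bears one hydrogen, and its third neighbour is C2. C2 carries a terminal methylene group on a double bond, and its other neighbours are C7 and N1. N1 has just two neighbours: C2, and C4 through a double bond. C4 is a methylene end. C7 is the atom that the two changing bonds have in common, and C2 and N1, the atoms at their other ends, are bonded directly to each other. The unit made of C7, its methyl group and its nitrogen passes from C2 to the neighbouring N1. In the product, N1 has three neighbours and bears a formal positive charge. C2 now has N1 and its methylene group as its only neighbours, and it bears a formal negative charge.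

On geometries from B3LYP-D3(BJ)/def2-SVP throughout: electronic energies in the gas phase, with barriers from the minimum at the reactant end of the path. +5.6 kcal/mol: by so much this step's barrier moves from B3LYP-D3(BJ)/def2-SVP, 74.8 kcal/mol, to ωB97M-V/def2-TZVP, 80.4 kcal/mol. For that change the class's median is -1.9 kcal/mol over 297 steps computed alike; eight of ten lie between -5.2 kcal/mol and +5.7 kcal/mol; this step lies inside that span. The class's median move, -1.9 kcal/mol, is smaller than the allowance, so it is the allowance that counts; take the barrier at B3LYP-D3(BJ)/def2-SVP of a next step computed alike and add the median of its class; the barrier at ωB97M-V/def2-TZVP should lie within 7.6 kcal/mol of that: the sum lay that near in eight of ten or more of the steps counted. With nothing added this step's barriers at B3LYP-D3(BJ)/def2-SVP and at ωB97M-V/def2-TZVP lie 5.6 kcal/mol apart; the sum with the median, 72.9 kcal/mol, is 7.5 kcal/mol off, within the allowance; for this one step adding the median widens the miss. The 297 steps counted include this step.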